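Which way round does the alkyne add to this sulfine, and what does the calculation say about the two orientations?

Let us begin with what the two paths share. Both start from the same two molecules, `CC(=O)/[CH:9]=[S+:7]/[O-:8]` and `C[C:4]#[C:5]Br`. Read the labels slowly. In the sulfine the chain runs C9, S7, O8: C9 carries a hydrogen and the acetyl group, S7 is drawn with a plus charge, and O8 is drawn with a minus charge. In the alkyne, C4 and C5 are joined by a triple bond, C4 carries a methyl group and C5 carries the bromine. The two ends of the chain, C9 and O8, have to find the two alkyne carbons, and the atoms can be paired in two ways.

Here is one pairing: `CC(=O)/[CH:9]=[S+:7]/[O-:8].C[C:4]#[C:5]Br>>CC(=O)[C@H:9]1[S:7][O:8][C:5](Br)=[C:4]1C`. The two new bonds are C9-C4 and O8-C5, and the bromine ends up on the carbon joined to oxygen. This is the bromo-bearing carbon at oxygen path. The bromo-bearing carbon at oxygen path: this sulfine has two forms, and this step starts from the one with the larger group on carbon across from the oxygen; its barrier and reaction energy count from that form alone.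

Here is the other pairing: `CC(=O)/[CH:9]=[S+:7]/[O-:8].C[C:4]#[C:5]Br>>CC(=O)[C@@H:9]1[S:7][O:8][C:4](C)=[C:5]1Br`. The two new bonds are C9-C5 and O8-C4, and the bromine now stands on the carbon joined to C9. This is the bromo-bearing carbon at carbon path. The bromo-bearing carbon at carbon path: this sulfine has two forms, and this step starts from the one with the larger group on carbon across from the oxygen; its barrier and reaction energy count from that form alone.

Look at what the two products have in common. Each holds a ring of five atoms: C9, S7, O8 and the two alkyne carbons. In both, C9-S7 drops to a single bond, and the link between the alkyne carbons is drawn as a double bond in the ring. What differs is the place of the bromine and the methyl group on that double bond: they have simply swapped carbons.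

That leaves the open questions. How far have the new bonds come at each transition state? How evenly do they form? How high is each barrier? Which path does the calculation set ahead? And what separates the two transition states?

Now walk along each path up to its saddle point. In each one the reacting atoms form a ring of five atoms, and each is s-trans: the carbonyl group on C9 has its oxygen on the side of its bond to C9 away from the double bond C9-S7. As the measure of progress, the bond orders are of Wiberg's kind, in the IAO basis, at B3LYP-D3(BJ)/def2-SVP.

Take the transition state that leads to the bromine on the carbon joined to oxygen. How far has each new bond come there? C9-C4 stands at 30% of its change in bond order at the transition state of the bromo-bearing carbon at oxygen path, and O8-C5 stands at 27% of its change in bond order.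

Then take its rival, where C5 meets C9 and C4 meets O8. Ask the same thing of each new bond. C9-C5 stands at 32% of its change in bond order at the transition state of the bromo-bearing carbon at carbon path, and O8-C4 stands at 24% of its change in bond order.

With both saddle points in front of us, we can turn to their heights. For everything that comes now, the level is ωB97M-V/def2-TZVP//B3LYP-D3(BJ)/def2-SVP in the gas phase, the energies are given in electronic energy and a barrier is counted from the separated molecules, unless something else is named. How high is each barrier? From the bromo-bearing carbon at oxygen path to the bromo-bearing carbon at carbon path the barrier in electronic energy above the separated molecules at ωB97M-V/def2-TZVP//B3LYP-D3(BJ)/def2-SVP in the gas phase goes down by 2.3 kcal/mol, from 23.5 kcal/mol to 21.2 kcal/mol. Which of the two does the calculation set ahead? The bromo-bearing carbon at carbon path is favoured over the bromo-bearing carbon at oxygen path, of the paths computed.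

Let us now go through what sets the two transition states apart, one question at a time. How much bond change has each made on average? The mean share of their change in bond order that the two forming bonds have made at the transition state of the bromo-bearing carbon at oxygen path, 29%, and that at the transition state of the bromo-bearing carbon at carbon path, 28%, are about the same. How evenly do the two forming bonds share the work? The synchronicity at the transition state of the bromo-bearing carbon at oxygen path, 0.94, is larger than that at the transition state of the bromo-bearing carbon at carbon path, 0.86. Where does each transition state stand on its path? The transition state is early in both paths.

Then look past the saddle points to the two ring products. The reaction energy in electronic energy between the separate, relaxed molecules of the two sides at ωB97M-V/def2-TZVP//B3LYP-D3(BJ)/def2-SVP in the gas phase on the bromo-bearing carbon at oxygen path, -56.1 kcal/mol, is higher than that on the bromo-bearing carbon at carbon path, -59.5 kcal/mol.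

And what do the barriers look like at the level of the geometries? The barrier in electronic energy above the separated molecules at B3LYP-D3(BJ)/def2-SVP in the gas phase on the bromo-bearing carbon at carbon path, 11.4 kcal/mol, is lower than that on the bromo-bearing carbon at oxygen path, 13.4 kcal/mol.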